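`C[C:4](=[O:7])[C:2]1(N)[NH:1][C:6]1(C)C`

Before any number is believed, it has to be clear which atoms take part. At the saddle point the reacting atoms form a ring of six: H1, N1, C6, C2, C4 and O7. The reactant `C[C:4](=[O:7])[C:2]1(N)[NH:1][C:6]1(C)C` is drawn with a three-membered ring of N1, C2 and C6; C2 also carries an amino group and the acetyl carbon C4, whose oxygen is O7. The product `C/[C:4]([OH:7])=[C:2](\N)[N:1]=[C:6](C)C` is an open chain.

What must change between the two drawings? N1-H1 breaks and O7-H1 forms, so the hydrogen passes from nitrogen to oxygen. C2-C6 breaks, which opens the small ring. C6-N1 rises to a double bond, C2-C4 rises to a double bond, and C4-O7 drops to a single bond. All of this belongs to the same step.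

What has to be settled before an energy can be quoted? The convention, stated once: barriers are counted from the minimum at the reactant end of the path; unless something else is named they are given in electronic energy, in the gas phase, at B3LYP-D3(BJ)/def2-SVP. The saddle point and the minima on both sides were optimised at B3LYP-D3(BJ)/def2-SVP; every other level is a single point on those geometries.

A sceptic then asks two things. How far does the barrier of this step differ once the energy is taken at another level? And in which direction?

Take the shifts in turn. For the one level, going from B3LYP-D3(BJ)/def2-SVP to M06-2X/def2-TZVP//B3LYP-D3(BJ)/def2-SVP, in electronic energy in the gas phase, raises the barrier, counted from the minimum at the reactant end of the path, by 5.2 kcal/mol. For the other, going from B3LYP-D3(BJ)/def2-SVP to ωB97M-V/def2-TZVP//B3LYP-D3(BJ)/def2-SVP, in electronic energy in the gas phase, raises the barrier, counted from the minimum at the reactant end of the path, by 5.3 kcal/mol.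

What, then, are the barriers themselves, in the same order of levels? Here, on the geometries optimised at B3LYP-D3(BJ)/def2-SVP, the saddle point's and those of the minima on both sides, the barrier in electronic energy above the minimum at the reactant end of the path in the gas phase comes to 44.4 kcal/mol at B3LYP-D3(BJ)/def2-SVP, 49.6 kcal/mol at M06-2X/def2-TZVP and 49.7 kcal/mol at ωB97M-V/def2-TZVP.

One question remains: where does the product end of the path lie against the reactant end? The geometry's own level yields a reaction energy in electronic energy between the minima at the two ends of the path at B3LYP-D3(BJ)/def2-SVP in the gas phase that comes to -6.9 kcal/mol. Next comes a reaction energy in electronic energy between the minima at the two ends of the path at M06-2X/def2-TZVP//B3LYP-D3(BJ)/def2-SVP in the gas phase that comes to -0.9 kcal/mol. The remaining single point has a reaction energy in electronic energy between the minima at the two ends of the path at ωB97M-V/def2-TZVP//B3LYP-D3(BJ)/def2-SVP in the gas phase that comes to 0.5 kcal/mol.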